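The bonds to be made and broken carry their atom labels in `Brc1ccc[n:7]c1.C[C:2](=[O:9])[O:3][OH:6]>>Brc1ccc[n+:7]([O-:6])c1.C[C:2]([OH:9])=[O:3]`: N7-O6 and H6-O9 form, while O6-H6 and O6-O3 break. The step drawn here, read from left to right, is an oxidation of a pyridine at nitrogen to its N-oxide by a peracid. The pyridine is a six-membered ring of five carbons and one nitrogen, N7, which is uncharged and has two ring carbons as its neighbours. A bromine stands on a ring carbon, and one further ring carbon lies between that carbon and N7. The peracid is peracetic acid. Its C2 bears a methyl group, a double bond to O9 and a single bond to O3, and a chain runs on from O3 through O6 to H6. O6 is the oxygen that reaches N7, and the O6-O3 bond is the peroxide link of the molecule. At C2, the C2-O9 bond drops to a single bond and the O3-C2 bond rises to a double bond. In the products, the new N7-O6 bond joins the ring to an oxygen, with a formal positive charge on N7 and a formal negative charge on O6. The second product is acetic acid, which bears the former H6 on O9 and has O3 as its carbonyl oxygen. Both barriers count from the separated molecules, at B3LYP-D3(BJ)/def2-SVP, with geometries and harmonic frequencies of that level, as ideal gases at 298.15 K and 1 atm each; in this class two molecules meet at the saddle point. A Gibbs free energy of activation adds to the electronic barrier the changes in zero-point energy, thermal enthalpy and, times minus the temperature, entropy. This step has an electronic barrier of 14.4 kcal/mol; in free energy it stands at 24.5 kcal/mol: a correction of +10.1 kcal/mol. Taken alone the entropy term amounts to +10.4 kcal/mol; joining two freely moving molecules into one unit at the saddle point trades translation and rotation for vibration. +10.2 kcal/mol is the median correction over 58 of the class's steps, and +9.7 kcal/mol to +12.4 kcal/mol holds four in five of them; the step told here lies inside that range. For a further step of the class: its electronic barrier plus 10.2 kcal/mol, margin 2.2 kcal/mol: enough in at least four of five counted steps. This step's own sum, 24.6 kcal/mol, misses the computed 24.5 kcal/mol by 0.1 kcal/mol: inside the margin.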